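Which bonds have to be made and broken in `C[C:10](=[O:3])[CH:8]=[C:7]=[O:9].CC(C)[C:5]#[CH:4]>>CC(C)[c:5]1[o:3][c:10](C)[cH:8][c:7](=[O:9])[cH:4]1`, and what barrier does the step have?

Two bonds have to be made, O3-C5 and C7-C4, and no bond breaks outright; every other change is a change of bond order.

The step drawn here, read from left to right, is a [4+2] cycloaddition of an alpha-oxoketene with an alkyne to a 4H-pyran-4-one.

Take the oxoketene. C7 is the ketene carbon, doubly bonded to both C8 and O9. C8 carries one hydrogen and links C7 to C10, the carbon of an acetyl group, which bears a methyl group and a double bond to O3. The chain O3, C10, C8, C7 supplies four atoms, with O3 and C7 at its two ends. The alkyne is terminal: C4 carries one hydrogen and C5 carries an isopropyl group. These two carbons supply the other two atoms.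

O3 bonds to C5, the alkyne carbon with the isopropyl group, and C7 bonds to C4, the alkyne carbon with the hydrogen. Within the oxoketene, O3-C10 drops to a single bond, C10-C8 rises to a double bond and C8-C7 drops to a single bond. The triple bond C5-C4 becomes a double bond. C7-O9 is drawn as a double bond on both sides of the arrow.

The new ring in the product has six members, O3, C10, C8, C7, C4 and C5, with O3 as its one oxygen, between C10 and C5. C10 keeps its methyl group and C5 its isopropyl group, C8 and C4 each bear one hydrogen, and C7 bears O9 as the carbonyl oxygen.

Both barriers are electronic energies in the gas phase, counted from the separated molecules, on geometries from B3LYP-D3(BJ)/def2-SVP.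

At M06-2X/def2-TZVP this step's barrier is 20.1 kcal/mol, at ωB97M-V/def2-TZVP 19.2 kcal/mol: a move by -0.9 kcal/mol.

Over 127 steps of the class, computed alike, that change has a median of -1.0 kcal/mol; its middle eight tenths run from -1.6 kcal/mol to -0.3 kcal/mol: this step lies inside that span.

In eight of ten or more of these steps the class's median, added to the barrier at M06-2X/def2-TZVP, gave the barrier at ωB97M-V/def2-TZVP to within 0.7 kcal/mol: on a next step of the class computed alike allow for that much.

For this step the sum is 19.1 kcal/mol and the barrier at ωB97M-V/def2-TZVP 19.2 kcal/mol: 0.1 kcal/mol apart, within the allowance; without the median added the miss is 0.9 kcal/mol; this step is one of the 127 steps counted.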